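Notes to self, reading this drawing: `C/[N:8]=[C:5](\C)[CH-:3][N+:1]#[C:2]c1cccc(C(F)(F)F)c1>>C[n:8]1[c:5](C)[cH:3][n:1][c:2]1-c1cccc(C(F)(F)F)c1`. At C2, one of the two reacting atoms, sits an aryl ring with a trifluoromethyl group meta to the point of attachment; at N8, the other one, sits a methyl group, and C5 next to it carries a second methyl group. The step drawn here, read from left to right, is a ring closure of a C-imidoyl nitrile ylide to an imidazole. The left side is a single open-chain molecule with two formal charges: minus on C3, which bears one hydrogen, and plus on N1. C2 and N8 stand at the two ends of the chain. The right side is also a single molecule, an imidazole with a five-membered ring. Exactly one new bond appears in the drawing: C2-N8 forms. No bond breaks. What else changes is the multiplicity of bonds in the chain. Written with localised bonds, the imidazole has a double bond at C2-N1, where the left side has a triple bond. C5-N8 drops to a single bond, and C3-C5 rises to a double bond. The formal plus on N1 and the formal minus on C3 are both gone on the right, which carries no formal charges. The product's two ring nitrogens differ: N8 carries the methyl group, N1 carries nothing. C3 is the one ring carbon bearing hydrogen. The geometries, the harmonic frequencies and the energies all come from one level, B3LYP-D3(BJ)/def2-SVP in the gas phase; each reaction energy is the difference between the reactant and the product, each at its lowest located minimum: what the product side has, less what the reactant side has; the class is one in which one molecule becomes another; 298.15 K, every species an ideal gas at 1 atm. In electronic energy the reaction energy is -61.3 kcal/mol, in free energy -55.5 kcal/mol: this step's correction comes to +5.8 kcal/mol. The correction splits into +2.2 kcal/mol from zero-point energy and thermal enthalpy and +3.6 kcal/mol from the entropy term. Across all classes, over 14,077 computed steps in which one molecule becomes another (none larger than 26 non-hydrogen atoms), the corrections have their median at 0.0 kcal/mol; -1.7 kcal/mol to +2.8 kcal/mol holds four in five; a step of an unknown class can go by its electronic reaction energy alone, give or take 2.8 kcal/mol. Counting this class alone, 43 steps give a median correction of +4.9 kcal/mol, four in five between +4.0 kcal/mol and +5.7 kcal/mol; this step lies over that range. Knowing the class sharpens the estimate: add 4.9 kcal/mol to the electronic reaction energy of a further step to reach the one in free energy, margin 0.9 kcal/mol (how far that range reaches from its median); the margins told here describe the correction's spread, not the reaction energy's accuracy. On this step the coarser rule adds nothing: -61.3 kcal/mol against -55.5 kcal/mol computed, 5.8 kcal/mol apart, outside the coarser rule's margin of 2.8 kcal/mol. The class's rule, worked likewise: -61.3 kcal/mol plus 4.9 kcal/mol gives -56.4 kcal/mol, 0.9 kcal/mol from the computed -55.5 kcal/mol, inside the class's margin of 0.9 kcal/mol; of the two the class's rule lands nearer; since the class's margin is the longer side of the class's range, a step beyond the end nearer the median can still lie inside that margin.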